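Read as drawn, `C[N+:3](C)([O-:5])[CH2:9][C:7]#[C:6]c1cccc(F)c1>>C[N:3](C)[O:5][C:6](c1cccc(F)c1)=[C:7]=[CH2:9]` places two methyl groups, the oxygen O5 and the methylene carbon C9 on the nitrogen N3, and a meta-fluorophenyl group on the alkyne carbon C6. The step drawn here, read from left to right, is a [2,3] shift of propargylamine N-oxides to O-allenyl hydroxylamines. The reactant is one neutral molecule with two formal charges on adjacent atoms, positive on N3 and negative on O5. Its chain of three carbons runs from C9 through C7 to C6, with the triple bond between C7 and C6. The reacting carbons stand at the two ends of that chain: C9 is the carbon bound to nitrogen, and C6, two bonds along from C9, is the carbon that receives oxygen. The product is also one molecule, and it carries no formal charge on any atom. One bond is new on the product side, C6-O5, which puts O5 between N3 and C6. One bond is gone, C9-N3, and C9 ends as a terminal methylene carbon. Along the chain, C7-C9 rises to a double bond. C6-C7, drawn triple in the reactant, is drawn double in the product, and C6, C7 and C9 make up the allene unit, with the meta-fluorophenyl group and O5 on C6. In this class one molecule becomes another; the level is B3LYP-D3(BJ)/def2-SVP in the gas phase, for geometries and harmonic frequencies too; for both reaction energies the reactant side's energy is taken off the product side's: a difference between the reactant and the product, each at its lowest located minimum; each species counts as an ideal gas at 1 atm, 298.15 K; what is called the entropy term is minus the temperature times the change of entropy: plus where entropy is lost, minus where it is gained. The correction of this step is -1.8 kcal/mol: its reaction energy is -19.7 kcal/mol in electronic energy and -21.5 kcal/mol in free energy. The number of molecules stays the same, so translation and nearly all rotation carry over: the entropy term alone comes to -0.7 kcal/mol; the remaining -1.1 kcal/mol of the correction comes from zero-point energy and thermal enthalpy. Leaving the class aside and counting all 17,607 computed steps in which one molecule becomes another, none larger than 26 non-hydrogen atoms, the corrections have their median at +0.1 kcal/mol; -1.6 kcal/mol to +3.1 kcal/mol holds four in five; for any such step of a class not counted here the rule by the count of molecules lets the electronic reaction energy stand as the estimate; margin 3.0 kcal/mol. For the 36 steps counted in this class alone the correction has a median of -1.8 kcal/mol and spans -2.7 kcal/mol to -1.6 kcal/mol in four cases of five; the step told here stands inside that range. The reaction energy in free energy of a further step of this class is estimated as its electronic reaction energy less 1.8 kcal/mol, the margin being 0.9 kcal/mol, that range's farthest reach from its median, which covers at least four in five of the counted steps; what the margin covers is the correction's spread, not the error of a reaction energy. Worked on this step, the rule by the count of molecules keeps -19.7 kcal/mol; the calculation has -21.5 kcal/mol; the two lie 1.8 kcal/mol apart, inside the count's margin of 3.0 kcal/mol. With the class's median, -19.7 kcal/mol less 1.8 kcal/mol, the estimate for this step, -21.5 kcal/mol, meets the computed value to the tenth; on this step the class's rule is the closer of the two. With the geometries unchanged, a better level, ωB97M-V/def2-TZVP, gives this step an electronic reaction energy of -13.8 kcal/mol.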